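Question: for the ring-forming addition of `C=C/C=C/Cl` to `C=CC(=O)C(F)(F)F`, what does the barrier amount to in each kind of energy?

Begin with the structures as drawn. In the diene `Cl/[CH:9]=[CH:3]/[CH:4]=[CH2:1]`, the terminal carbon C9 bears a chlorine atom, while the other terminus, C1, is a plain methylene end. In the second molecule, `O=C(C(F)(F)F)[CH:5]=[CH2:6]`, C5 carries the ketone group with its trifluoromethyl group, and C6 is a methylene end. C1-C5 forms and C9-C6 forms. C1-C4, C3-C9 and C5-C6 each drop to a single bond, while C4-C3 rises to a double bond. The product `O=C([C@@H]1CC=C[C@@H](Cl)C1)C(F)(F)F` is a ring of six carbon atoms. At the transition state the reacting atoms form a ring of six atoms, and its shape is exo, with the ketone carbonyl group s-cis to the reacting C5-C6 double bond.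

The forecaster reasoned that the trifluoromethyl ketone group pulls electrons strongly and should make the alkene a willing partner for the diene. It thought that the chlorine would change the diene's reactivity only slightly. The forecaster argued that an electronic energy carries no entropic penalty, so the climb should be easy. For the reaction energy, the forecaster reasoned that trading two pi bonds for two sigma bonds should release much energy, and that the substituents would alter this only slightly.

On conventions, the level is ωB97M-V/def2-TZVP//B3LYP-D3(BJ)/def2-SVP in the gas phase and the energies are given in electronic energy, unless something else is named; a barrier is counted from the separated molecules. The calculation finds a 15.4 kcal/mol barrier in electronic energy above the separated molecules at ωB97M-V/def2-TZVP//B3LYP-D3(BJ)/def2-SVP in the gas phase. The blind forecast of 15.0 kcal/mol for the barrier in electronic energy above the separated molecules at ωB97M-V/def2-TZVP//B3LYP-D3(BJ)/def2-SVP in the gas phase was 0.4 kcal/mol too low, which counts as a hit. As for the energy of the whole step, the blind forecast of -36.0 kcal/mol for the reaction energy in electronic energy between the separate, relaxed molecules of the two sides at ωB97M-V/def2-TZVP//B3LYP-D3(BJ)/def2-SVP in the gas phase was 12.1 kcal/mol too high.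

Now the kinds of energy in turn. With vibrations counted at their zero level, going from electronic energy to electronic energy with zero-point energy at B3LYP-D3(BJ)/def2-SVP in the gas phase raises the barrier, counted from the separated molecules, by 1.9 kcal/mol. Next, going from electronic energy to enthalpy at B3LYP-D3(BJ)/def2-SVP in the gas phase moves the barrier, counted from the separated molecules, by 1.0 kcal/mol, which counts as about the same. The free energy of activation is the free energy of the saddle point minus that of the starting molecules, thermal and entropic terms included, at a stated standard state. For this quantity, going from electronic energy to free energy (harmonic, 1 atm) at B3LYP-D3(BJ)/def2-SVP in the gas phase raises the barrier, counted from the separated molecules, by 15.2 kcal/mol. The saddle point then stands at a 30.6 kcal/mol barrier in free energy (harmonic, 1 atm) above the separated molecules at ωB97M-V/def2-TZVP//B3LYP-D3(BJ)/def2-SVP in the gas phase. Treating the low modes differently gives a 31.4 kcal/mol barrier in free energy (low modes after Grimme, 1 atm) above the separated molecules at ωB97M-V/def2-TZVP//B3LYP-D3(BJ)/def2-SVP in the gas phase. Changing the standard state as well leaves a 29.5 kcal/mol barrier in free energy (low modes after Grimme, 1 M) above the separated molecules at ωB97M-V/def2-TZVP//B3LYP-D3(BJ)/def2-SVP in the gas phase.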